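Let us begin with what the forecaster could see, and what not. It had the two drawn structures, the list of bonds that change, and the question asked. It had no number from any calculation. You can put yourself in the same seat by looking at the reaction, `F[C:5]([CH2:7][CH2:2][CH:6]=[CH2:8])=[CH2:3]>>F[C:5](=[CH2:7])[CH2:3][CH2:8][CH:6]=[CH2:2]`.

What do the structures tell you on their own? Six carbon atoms take part: C3, C5, C7, C2, C6 and C8. C2-C7 breaks, and C8-C3 forms. C5 carries the fluorine on both sides of the arrow. Written without labels, the reactant `C=CCCC(=C)F` and the product `C=CCCC(=C)F` are the same molecule. The reacting atoms close a ring of six at the transition state, and its shape is a chair.

Now the forecast. The forecaster reasoned that a rearrangement leading from a molecule back to itself should pass through a symmetric chair. It expected the breaking and the forming bond to have the same length there, and it expected the transition state to lie midway between the two ends. What about the fluorine? The forecaster thought that the fluorine on C5 would disturb the barrier only slightly, since C5 would stay trigonal throughout. It held that a halogen would do little to stabilise the developing allyl character, so that any shift should be upward and small. The barrier should therefore stay near the value that the forecaster assumed for the plain hexadiene skeleton. For the partial bonds it pictured an open chair, and it guessed that the fluorine might tighten them a little.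

Then to the calculation, geometry first. The saddle point shows lengths of 2.05 Å for C8-C3 and 2.05 Å for C2-C7 at the transition state. For scale, the calculation gives C2-C7 measuring 1.54 Å at the reactant end of the path and C8-C3 measuring 1.54 Å at the product end of the path.

How far have the bonds changed at that point? A word on terms: by bond order is meant the Wiberg bond order in the IAO basis, by charge the IAO charge, at B3LYP-D3(BJ)/def2-SVP. The calculation gives a C8-C3 bond order of 0.49 at the transition state and a C2-C7 bond order of 0.49. On the average of the pair, the two forming and breaking bonds have made 50% of their change in bond order on average. The calculation also gives a synchronicity of 1.00 at the transition state, and along the path the bonds change in one stage.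

How high is the climb? One convention before any energy: unless something else is named, an energy here is an electronic energy at ωB97M-V/def2-TZVP on geometries from B3LYP-D3(BJ)/def2-SVP in the gas phase, and a barrier is counted from the reactant at its lowest located minimum. The calculation gives a 38.4 kcal/mol barrier in electronic energy above the reactant at its lowest located minimum at ωB97M-V/def2-TZVP//B3LYP-D3(BJ)/def2-SVP in the gas phase. Between the two sides it gives a reaction energy of 0.0 kcal/mol in electronic energy between the separate, relaxed molecules of the two sides at ωB97M-V/def2-TZVP//B3LYP-D3(BJ)/def2-SVP in the gas phase. What do the other functionals say of the same saddle point? According to the calculation, on this one geometry the barrier in electronic energy above the reactant at its lowest located minimum in the gas phase comes to 33.4 kcal/mol at B3LYP-D3(BJ)/def2-SVP, 36.4 kcal/mol at M06-2X/def2-TZVP, 34.4 kcal/mol at PBE0-D3(BJ)/def2-SVP, 38.3 kcal/mol at ωB97X-D/6-311+G(d,p) and 38.4 kcal/mol at ωB97M-V/def2-TZVP.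

Now go through the guesses one by one with me. On where the saddle point lies: the blind forecast that the transition state would be central holds: the saddle point is central. On the new bond: the blind forecast of 1.96 Å for C8-C3 at the transition state came out 0.09 Å too short, which counts as a hit. On the bond that is given up: the forecast of 1.96 Å for C2-C7 came out 0.09 Å too short, which counts as a hit. On the height of the climb: the blind forecast of 32.0 kcal/mol for the barrier in electronic energy above the reactant at its lowest located minimum at ωB97M-V/def2-TZVP//B3LYP-D3(BJ)/def2-SVP in the gas phase came out 6.4 kcal/mol too low.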